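One bond has to break and none has to form in the step on our board, `CO[C:1]1=[CH:5][C:2](=O)[C@H:9]1c1ccco1>>CO/[C:1]([CH:5]=[C:2]=O)=[CH:9]/c1ccco1`: C2-C9 breaks. The drawing asks for more than that. C2-C5 rises to a double bond, C1-C9 rises to a double bond, and C5-C1 drops to a single bond.

The step drawn here, read from left to right, is an electrocyclic ring opening of a cyclobutenone to a vinylketene.

Let us read the groups off the structures. The reactant has a four-membered ring. Going round it we pass C1, C5, C2, C9 and come back to C1. A methoxy group stands on C1, C2 carries the carbonyl oxygen, C5 carries one hydrogen, and C9 carries one hydrogen and a furan ring. In the product the ring is open: C1 keeps its methoxy group and holds C9 by a double bond, and C2 is doubly bonded to both C5 and its oxygen.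

What do we want to know? How long is the breaking bond at the saddle point? Have the other ring bonds moved along with it? Which end of the breaking bond takes up negative charge? Where on the path does the saddle point lie, how high is it, and where does the step end?

Start with the length of the bond that goes. The optimised reactant has a C2-C9 distance of 1.60 Å at the reactant end of the path, and the saddle point has a C2-C9 distance of 2.19 Å at the transition state.

Now for the electrons we need a yardstick: by bond order is meant the Wiberg bond order in the IAO basis, by charge the IAO charge, at B3LYP-D3(BJ)/def2-SVP. The breaking bond shows a bond order of 0.35 for C2-C9 at the transition state, and C2-C9 stands at 63% of its change in bond order. Elsewhere in the ring the calculation has a bond order of 1.36 for C2-C5, a bond order of 1.22 for C1-C9 and a bond order of 1.32 for C5-C1.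

And the charge at the two ends of the breaking bond? On the carbonyl side we set 0.38 e on C2 at the reactant end of the path beside 0.42 e on C2 at the transition state. On the furan side we set -0.19 e on C9 at the reactant end of the path beside -0.28 e on C9 at the transition state.

Where on the path does this structure stand? This is a late transition state, and along the path the bonds change in one stage.

Only now do we turn to energies, and here unless something else is named, barriers are counted from the minimum at the reactant end of the path and given in electronic energy, in the gas phase, at ωB97M-V/def2-TZVP//B3LYP-D3(BJ)/def2-SVP. The calculation puts the climb at a barrier of 27.0 kcal/mol at ωB97M-V/def2-TZVP//B3LYP-D3(BJ)/def2-SVP in the gas phase, in electronic energy, above the minimum at the reactant end of the path. For the whole step we have a reaction energy of 5.6 kcal/mol at ωB97M-V/def2-TZVP//B3LYP-D3(BJ)/def2-SVP in the gas phase, in electronic energy, between the minima at the two ends of the path.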